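Note to self on the ring closure of `C/C=C(O)\C(C)=N/C` to `CC1=C(O)[C@H](C)N1C`, with labels `C/[N:3]=[C:4](C)\[C:8](O)=[CH:2]/C>>C[N:3]1[C:4](C)=[C:8](O)[C@@H:2]1C`.

The forecaster reasoned that this is a thermal four-electron electrocyclic closure of an open chain of four atoms. It reasoned that the two chain ends should rotate in the conrotatory sense for their lobes to meet in phase. The forecaster pictured the hydroxyl and methyl groups on the two middle atoms as simply riding along.

For the barrier, the forecaster argued that the product should lie above the reactant in energy. It thought that a four-membered ring with a double bond inside it would be costly to build, and that the open chain would give up conjugation over all four atoms. The forecaster assumed that the hydroxyl group would feed into that conjugation. It reasoned that the nitrogen lone pair would give no help in the rotation, and that the two methyl groups at the ends would get in each other's way. The forecaster concluded that the climb should exceed that of a pericyclic step that releases energy.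

For the geometry, the forecaster inferred that a saddle point before a high-lying product should look like that product. It expected a late transition state with a short partial bond between the two ends.

What I can read off the drawings myself: four atoms react, C2, C8, C4 and N3, and they make up the four-membered ring. C2-N3 forms. C8-C2 drops to a single bond, C8-C4 rises to a double bond, and C4-N3 drops to a single bond. C2 carries a hydrogen and a methyl group, and in the product it is a stereocentre. N3 carries a methyl group, C4 a methyl group, C8 the hydroxyl group.

The saddle point and the energies are the RGD1 data set's: electronic energies at B3LYP-D3/TZVP in the gas phase, each side as the set optimised it. The set assigned the saddle point to this reaction with a trained classifier and reports no path followed from it at a DFT level. Bond orders (Wiberg, IAO basis) and IAO charges are ours, at B3LYP-D3(BJ)/def2-SVP on the set's geometries.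

Geometry next. The calculation gives C2-N3 at 2.20 Å at the transition state, with a C2-N3 bond order of 0.54. On how far that is: C2-N3 has made 55% of its change in bond order. Around the rest of the ring the calculation gives a C8-C2 bond order of 1.27, a C8-C4 bond order of 1.48 and a C4-N3 bond order of 1.29. The charges at the two ends come out as C2 with a charge of -0.11 e and N3 with a charge of -0.29 e.

Now the energies. The calculation gives a barrier of 61.3 kcal/mol above the reactant. For the two sides it gives an 18.4 kcal/mol reaction energy. For the way back it gives a 42.9 kcal/mol reverse barrier above the product.

Verdicts, item by item. On the new bond's length: the blind forecast of 2.10 Å for C2-N3 at the transition state is 0.10 Å shorter than the calculated value and counts as a hit. On the position of the saddle point: the blind forecast that the transition state would be late does not hold: the saddle point is central. On the height: the blind forecast of 42.0 kcal/mol for the barrier lies 19.3 kcal/mol under the calculated value.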